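`CCC[C:5]1=[C:3](C)[CH2:1][C:2](=[O:7])[CH2:4]1>>CCC[C:5]([C:3](C)=[CH2:1])=[CH2:4].[C-:2]#[O+:7]`

`CCOC(=O)[C:5]1=[C:3](C)[CH2:1][C:2](=[O:7])[CH2:4]1>>CCOC(=O)[C:5]([C:3](C)=[CH2:1])=[CH2:4].[C-:2]#[O+:7]`

The two reactions drawn here belong to one class: read from left to right, each is a cheletropic loss of carbon monoxide from a cyclic ketone to a diene.

The two structures differ at one position: C5 carries a propyl group in the propyl member and an ethoxycarbonyl group in the ethoxycarbonyl member, and every other atom is common to both. Each reactant is a cyclic ketone with a five-membered ring. Going round that ring from the carbonyl carbon C2, one meets the methylene carbon C1, then C3, which bears a methyl group, then C5, then the methylene carbon C4, which is bonded back to C2. C3 and C5 share the ring double bond, and C2 is double-bonded to O7. In both reactions two bonds break, C1-C2 and C4-C2, and none is drawn as forming. C2 departs with O7, and C2-O7 becomes the triple bond of carbon monoxide. C1-C3 rises to a double bond, as does C5-C4, and C3-C5 drops to a single bond. The varied group therefore stands on an atom whose two ring bonds change order, and C5 is next to C4, one of the two atoms that part from C2. The products are carbon monoxide and an open-chain diene with methylene ends at C1 and C4, the methyl group on C3 and the varied group on C5.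

The numbers compared are barriers at B3LYP-D3(BJ)/def2-SVP in the gas phase; which barrier is the lower is said only for gaps over 1.0 kcal/mol; both kinds of energy rest on the geometries computed at B3LYP-D3(BJ)/def2-SVP, and the harmonic frequencies are computed there too; a barrier means, for both members, the height above the reactant at its lowest located minimum; 298.15 K and 1 atm, ideal gas, are the conditions of the free energies.

For the propyl member the barrier in electronic energy is 56.7 kcal/mol, for the ethoxycarbonyl member it is 56.0 kcal/mol: 0.7 kcal/mol apart, and so too close to call.

The propyl member's barrier stands at 54.7 kcal/mol and the ethoxycarbonyl member's at 53.6 kcal/mol in free energy: the ethoxycarbonyl member has the lower barrier, by 1.1 kcal/mol.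

The barriers move by -2.0 kcal/mol for the propyl member and by -2.4 kcal/mol for the ethoxycarbonyl member between electronic energy and free energy; the ethoxycarbonyl member's barrier less the propyl member's makes a gap of -0.7 kcal/mol before the change and of -1.1 kcal/mol after, a move of 0.4 kcal/mol.

Over 320 counted pairs, made of 264 reactions of this class, a gap moves by 0.3 kcal/mol in the median where a barrier moves by 3.0 kcal/mol (sizes alone), and by 0.8 kcal/mol or less in eight pairs of ten; the order that is called in electronic energy, in 131 pairs, stands in free energy in 111, is turned round in none and is too close to call in 20; the count takes in this pair too.

As for a further pair of this class, the estimate of the gap in free energy is the gap in electronic energy, to within 0.8 kcal/mol in eight cases of ten; the barriers themselves move at least twice as far: 3.0 kcal/mol in the median against 0.3 kcal/mol; none of these numbers says how accurate the harmonic treatment is.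

Worked on this pair: a move of 0.4 kcal/mol, within the allowance of 0.8 kcal/mol; and an order that cannot be called in electronic energy is called in free energy: the lower barrier is the ethoxycarbonyl member's.

How often such an estimate holds was counted on some computed cases of the class; for further cases it may hold less often.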